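The groups at the reacting atoms can be read straight off the drawing: `C[CH:6]([CH3:4])[S@@:8](C)=[N:2]C(=O)c1ccc(F)cc1>>C[CH:6]=[CH2:4].C[S:8][NH:2]C(=O)c1ccc(F)cc1`. As drawn, from left to right, this step is a syn elimination of a sulfilimine over five centres, the nitrogen taking the beta hydrogen, giving an alkene and a sulfenamide.

On the left stands one molecule. S8 carries three groups: a methyl group, an isopropyl group joined through its central carbon C6, and N2, which is drawn with a double bond to sulfur. The sulfur also carries a stereo mark in the drawing. N2 bears a benzoyl group with a fluorine para to the carbonyl, and it has no hydrogen of its own. C6 bears one hydrogen, a methyl group and C4. C4 is a methyl carbon with three hydrogens, and the one named H4 is the hydrogen that changes partners.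

H4-C4 breaks and H4-N2 forms. C6-S8 breaks, which parts the isopropyl group from sulfur. C4-C6 rises to a double bond. The bond between sulfur and nitrogen is drawn double on the left and single on the right.

On the right stand two molecules. One is propene, in which C4 is now a methylene end and C6 bears a hydrogen and a methyl group. The other is the sulfenamide, in which sulfur has lost its isopropyl group and N2 bears the former H4.

Both barriers start from the reactant at its lowest located minimum; B3LYP-D3(BJ)/def2-SVP, gas phase, is the level of geometries, harmonic frequencies and energies alike; in this class one molecule passes through the saddle point. The zero-point energy is the vibrational energy left at absolute zero; the saddle point's share less the starting point's is added to the electronic barrier. The electronic barrier of this step, 23.9 kcal/mol, becomes 20.1 kcal/mol with zero-point energy: the correction amounts to -3.8 kcal/mol. The class is counted over 95 steps: their median correction is -3.7 kcal/mol, and four in five of them fall between -3.9 kcal/mol and -3.5 kcal/mol; the step told here lies inside that range. To estimate a further step of this class, take 3.7 kcal/mol off its electronic barrier and expect to be within 0.2 kcal/mol, as for at least four in five counted steps. 23.9 kcal/mol less 3.7 kcal/mol leaves 20.2 kcal/mol; computed: 20.1 kcal/mol; the gap, 0.1 kcal/mol, lies inside the margin. With the geometries unchanged, a better level, ωB97M-V/def2-TZVP, gives this step an electronic barrier of 34.5 kcal/mol.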